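Take the bonds that have to be made and broken, and read them off the labels of `C[C:1]#[C:2]C.FC(F)O[BH:7]OC(F)F>>C/[C:1](=[CH:2]\C)[B:7](OC(F)F)OC(F)F`. As drawn, from left to right, this step is a hydroboration of an alkyne by a free monomeric borane, boron and hydrogen adding to one side over four centres. What must you make? C1-B7 forms and C2-H7 forms, two new bonds, one at each carbon of the triple bond. What must you break? B7-H7 breaks, and H7 passes from boron to C2. C1-C2 is a triple bond on the left and a double bond on the right. Now the molecules. On the left you have two. The alkyne is a chain of four carbons, with C1 and C2 in the middle and one methyl group on each of them; neither C1 nor C2 carries a hydrogen. The borane has its boron, B7, bonded to H7 and to two oxygens, and each oxygen carries a difluoromethyl group, a carbon with two fluorines and one hydrogen. On the right you have one molecule, a four-carbon alkene with boron on it. What sits at C1? Its methyl group and B7. What sits at C2? Its methyl group and H7. And at B7? C1 and the two oxygens with their difluoromethyl groups. How does the drawing place these around the double bond? B7 and H7 stand cis to each other, and the two methyl groups stand cis on the opposite side.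

Electronic energies in the gas phase are used throughout; both levels are run on one set of geometries, from B3LYP-D3(BJ)/def2-SVP; a reaction energy is the difference between the separate, relaxed molecules of the two sides. At B3LYP-D3(BJ)/def2-SVP this step's reaction energy is -46.3 kcal/mol; at B3LYP-D3(BJ)/def2-TZVP it is -40.5 kcal/mol: a shift of +5.8 kcal/mol. Within the class, over 104 counted steps, the same change of level shifts the reaction energy by +4.4 kcal/mol in the median, by +4.0 kcal/mol to +5.3 kcal/mol in eight of ten; this step, one of those counted, lies over that span. As to a further step of the class, add 4.4 kcal/mol to its reaction energy at B3LYP-D3(BJ)/def2-SVP to estimate the one at B3LYP-D3(BJ)/def2-TZVP, with a margin of 0.9 kcal/mol, as far as that span reaches from the median; the margin tells how well the one level can stand in for the other in this class, not how accurate either is. Worked on this step, -46.3 kcal/mol plus 4.4 kcal/mol makes -41.9 kcal/mol; the calculation at B3LYP-D3(BJ)/def2-TZVP has -40.5 kcal/mol, a gap of 1.4 kcal/mol, outside the margin.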